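`C/[C:7](C(=O)C(F)(F)F)=[S+:5]\[O-:3].FC(F)(F)C[C:8]#[CH:1]`

We begin with the ring of five reacting atoms, C7, S5, O3, C1 and C8, and we put the reaction on the board: `C/[C:7](C(=O)C(F)(F)F)=[S+:5]\[O-:3].FC(F)(F)C[C:8]#[CH:1]>>C[C@:7]1(C(=O)C(F)(F)F)[S:5][O:3][CH:1]=[C:8]1CC(F)(F)F`. As drawn, from left to right, this step is a 1,3-dipolar cycloaddition of a sulfine (a thiocarbonyl oxide) to an alkyne. This sulfine has two forms, and this step starts from the one with the larger group on carbon across from the oxygen; its barrier and reaction energy count from that form alone.

Let us walk through the left-hand side. C7 carries a methyl group and a trifluoroacetyl group, and it is double-bonded to S5. S5 bears the formal positive charge and O3 the formal negative one. On the alkyne, C1 is the terminal carbon and carries its hydrogen, while C8 carries a methylene group, and that methylene bears the trifluoromethyl group. Two bonds form: C7-C8 and O3-C1. So C7 is joined to C8, O3 is joined to C1, and the drawn product has a ring in which S5 stands between C7 and O3. C7-S5 drops to a single bond. C8-C1 is a triple bond on the left and a double bond in the ring on the right. In the drawn product, C7 is a stereocentre that holds the methyl group, the trifluoroacetyl group, S5 and C8. The transition state in the calculation is s-cis: the non-reacting carbonyl group on C7 has its oxygen on the same side of its bond to C7 as the double bond C7-S5.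

Now we turn to the path itself. Before we read any numbers, unless the sentence names something else, read every energy as electronic energy at B3LYP-D3(BJ)/def2-SVP in the gas phase and every barrier as measured from the complex of the two partners. By bond order is meant the Wiberg bond order in the IAO basis.

What separates C7 from C8, and O3 from C1, on the rising side of the path? At 26% of the stretch of the path in which the bonds change, the electronic energy at B3LYP-D3(BJ)/def2-SVP in the gas phase is 20.1 kcal/mol above the complex of the two partners, with C7-C8 at 2.40 Å (bond order 0.17), O3-C1 at 2.21 Å (0.19).

Where does the transition state lie? The transition state lies at 39% of the stretch of the path in which the bonds change.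

How high does it stand? The saddle point comes out at a 22.3 kcal/mol barrier above the complex of the two partners, in electronic energy at B3LYP-D3(BJ)/def2-SVP in the gas phase. Beside it stands a 30.0 kcal/mol barrier above the complex of the two partners, in electronic energy at ωB97M-V/def2-TZVP//B3LYP-D3(BJ)/def2-SVP in the gas phase.

How far have C7-C8 and O3-C1 come at the saddle point? The two forming bonds have made 32% of their change in bond order at the transition state, on average: by that measure (under 40% early, over 60% late) it is early; where it lies on the way, in per cent of the stretch, is another measure. Along the path the bonds change in one stage.

What do C7-C8 and O3-C1 look like beyond the saddle point? At 77% of the stretch of the path in which the bonds change, the electronic energy at B3LYP-D3(BJ)/def2-SVP in the gas phase is 8.2 kcal/mol below the complex of the two partners, with C7-C8 at 1.86 Å (bond order 0.80), O3-C1 at 1.60 Å (0.90).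

The point at 77% of that stretch is not the path's end: its energy stands 45.5 kcal/mol above the minimum at the product end of the path. The calculation finds a reaction energy of -53.7 kcal/mol between the minima at the two ends of the path, in electronic energy at B3LYP-D3(BJ)/def2-SVP in the gas phase. A basis as small as def2-SVP describes oxidised sulfur poorly. This step's reaction energy is better taken from ωB97M-V/def2-TZVP, which on the same geometries gives -46.4 kcal/mol.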